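In `c1ccc([N+:8](=[CH2:3])[O-:5])cc1.C1C[CH:9]=[CH:2]1>>c1ccc([N:8]2[CH2:3][C@H:2]3CC[C@H:9]3[O:5]2)cc1`, N8 carries a phenyl group and is bonded to O5 and to the methylene end C3. C3 has two hydrogens and no other group. C2 and C9 are the alkene carbons of a four-membered ring, each with one hydrogen and one ring carbon. As drawn, from left to right, this step is a 1,3-dipolar cycloaddition of a nitrone to an alkene. Two bonds form, C3-C2 and O5-C9, and they close a five-membered ring onto the four-membered one. At the transition state the reacting atoms form a ring of five atoms, and the shape is endo.

Before any calculation, what should a chemist make of this pair? The forecaster reasoned that the four-membered ring would relax as C2 and C9 lose their double bond. That relief should bring the barrier a little under that of a nitrone with an ordinary alkene. The forecaster expected the trade of two pi bonds for two sigma bonds to release energy, and it reasoned that the same relief would add to the release.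

Now for the height of the climb. Unless something else is named, barriers are counted from the separated molecules and given in electronic energy, in the gas phase, at ωB97M-V/def2-TZVP//B3LYP-D3(BJ)/def2-SVP. The calculation gives a barrier of 10.0 kcal/mol at ωB97M-V/def2-TZVP//B3LYP-D3(BJ)/def2-SVP in the gas phase, in electronic energy, above the separated molecules. The blind forecast of 13.0 kcal/mol for the barrier in electronic energy above the separated molecules at ωB97M-V/def2-TZVP//B3LYP-D3(BJ)/def2-SVP in the gas phase came out 3.0 kcal/mol too high.

Other levels can be tried on the same structures. With the saddle point and the minima on both sides kept as optimised at B3LYP-D3(BJ)/def2-SVP, the barrier in electronic energy above the separated molecules in the gas phase comes to 3.7 kcal/mol at B3LYP-D3(BJ)/def2-SVP, 7.0 kcal/mol at PBE0-D3(BJ)/def2-TZVP, 9.5 kcal/mol at ωB97X-D/6-311+G(d,p) and 10.0 kcal/mol at ωB97M-V/def2-TZVP. Two of those values can also be read as shifts from the starting level. For the first of them, going from B3LYP-D3(BJ)/def2-SVP to PBE0-D3(BJ)/def2-TZVP//B3LYP-D3(BJ)/def2-SVP, in electronic energy in the gas phase, raises the barrier, counted from the separated molecules, by 3.3 kcal/mol. For the second, going from B3LYP-D3(BJ)/def2-SVP to ωB97X-D/6-311+G(d,p)//B3LYP-D3(BJ)/def2-SVP, in electronic energy in the gas phase, raises the barrier, counted from the separated molecules, by 5.8 kcal/mol.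

That leaves where the step leads. The path ends on a -42.1 kcal/mol reaction energy at ωB97M-V/def2-TZVP//B3LYP-D3(BJ)/def2-SVP in the gas phase, in electronic energy, between the minima at the two ends of the path. The same minima give a -39.7 kcal/mol reaction energy at B3LYP-D3(BJ)/def2-SVP in the gas phase, in electronic energy, between the minima at the two ends of the path. The step also has a -47.0 kcal/mol reaction energy at ωB97M-V/def2-TZVP//B3LYP-D3(BJ)/def2-SVP in the gas phase, in electronic energy, between the separate, relaxed molecules of the two sides. The blind forecast of -40.0 kcal/mol for the reaction energy in electronic energy between the separate, relaxed molecules of the two sides at ωB97M-V/def2-TZVP//B3LYP-D3(BJ)/def2-SVP in the gas phase came out 7.0 kcal/mol too high.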